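The bonds that change are read from the labelled reaction `CC1(C)C[CH2:4][CH:6]1[NH2:3].[CH2:1]=[CH2:9]>>[H]/[N:3]=[CH:6]/C(C)(C)C[CH2:4][CH2:9][CH3:1]`. On the left stand a cyclobutane that bears a primary amino group beside a carbon with two methyl groups, and ethene. On the right stands one open chain that ends in an imine at one side and in a methyl group at the other. Two bonds form, C1-H3 and C4-C9, and two bonds break, N3-H3 and C4-C6. The four-membered ring of the amine is opened and a hydrogen atom of the amino group ends on the alkene. For the names used below, partner A is `CC1(C)C[CH2:4][CH:6]1[NH2:3]`, which bears N3, C4, C6 and H3, and partner B is `[CH2:1]=[CH2:9]`, which bears C1 and C9. In the calculation, where the path begins, the two partners lie side by side in one complex.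

In the order reactant end of the path, transition state, product end, the bonds that change have these Wiberg orders (IAO basis, at B3LYP-D3(BJ)/def2-SVP): C1-H3 0.01, 0.28, 0.95; C4-C9 0.00, 0.47, 1.01; N3-H3 0.91, 0.61, 0.01; C4-C6 0.97, 0.35, 0.00; C6-N3 1.04, 1.47, 1.97; C9-C1 2.02, 1.47, 1.03.

C4-C6 is the ring bond between the carbon that carries the amino group and its methylene neighbour, and C1-H3 joins the amine hydrogen to the alkene carbon that becomes the methyl end of the chain. By the computed orders, at the transition state C4-C6, which breaks, has gone through 64% of its change in bond order, the most among the bonds that form or break, and C1-H3, which forms, through 29%, the least. The six reacting atoms lie in one ring at the transition state, four of them from the aminocyclobutane and two from ethene. Each molecule is deformed on the way there, and to reach its shape at the transition state partner A needs 68.3 kcal/mol of electronic energy and partner B 13.6 kcal/mol at B3LYP-D3(BJ)/def2-SVP in the gas phase: the larger part of the distortion is partner A's. Set beside this cost, the calculation gives an electronic interaction energy of -19.4 kcal/mol between the two distorted partners at the transition state at B3LYP-D3(BJ)/def2-SVP in the gas phase.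

In e, and in the order given above, the named atoms bear these IAO charges, at B3LYP-D3(BJ)/def2-SVP: H3 0.23, 0.23, 0.13; N3 -0.55, -0.41, -0.43; C6 0.01, 0.03, 0.06; C4 -0.27, -0.36, -0.23; C9 -0.27, -0.21, -0.23; C1 -0.27, -0.42, -0.38.

C1 is the ethene carbon that receives H3 and is bonded to C9, the carbon that attaches to the opened ring. On this atom, among the named atoms C1 has become more negative by 0.15 e on the way to the transition state, more than any other. N3 is the nitrogen of the amino group, bonded to the ring carbon C6 and still holding a second hydrogen in the imine. For this atom, among the named atoms N3 has become more positive by 0.14 e on the way to the transition state, more than any other. As to where these two atoms sit in the ring of reacting atoms, C1 is an end of C1-H3, the bond that has come least far; N3 is an end of neither C4-C6 nor C1-H3. For the opening of the cyclobutane with transfer of H3 to ethene the calculation finds a barrier in electronic energy above the separated molecules at ωB97M-V/def2-TZVP//B3LYP-D3(BJ)/def2-SVP in the gas phase that comes to 74.5 kcal/mol.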